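`CO[C@@H:6]([CH:8]=[CH2:5])[O:4][C:2](C(F)(F)F)=[NH:3]`

At first sight of the structures, the forecaster thought of the methoxy group on C6. The step as drawn runs `CO[C@@H:6]([CH:8]=[CH2:5])[O:4][C:2](C(F)(F)F)=[NH:3]>>CO/[CH:6]=[CH:8]\[CH2:5][NH:3][C:2](C(F)(F)F)=[O:4]`. As drawn, from left to right, this step is a [3,3]-sigmatropic rearrangement of an allylic imidate to an amide (the Overman type). Reading the drawing, O4-C6 breaks and N3-C5 forms. C8-C5 drops to a single bond and C6-C8 rises to a double bond. N3-C2 also drops to a single bond, and C2-O4 rises to a double bond. The trifluoromethyl group stands on C2.

The forecaster reasoned that positive charge building on C6 would spread onto the methoxy oxygen as O4-C6 stretched. That should let bond breaking run ahead of bond formation, lower the barrier and lengthen both partial bonds. The forecaster expected the breaking bond to stay the shorter of the two, because it is a sigma bond being stretched and the other is being created. The trifluoromethyl group was thought to weaken the nitrogen as a nucleophile and to help the imidate leave C6. The new amide carbonyl and the new carbon-carbon double bond beside the methoxy oxygen should make the step strongly downhill. The forecaster concluded that such a step should have a transition state nearer the reactant, which would make it early.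

Now the calculation. It locates a transition state with a single imaginary frequency of 295i cm-1. The six reacting atoms form a ring in the chair form. The path runs in one stage.

Take the bond that breaks. It begins with O4-C6 at 1.46 Å at the reactant end of the path. The optimised structure has O4-C6 at 2.11 Å at the transition state, and the forecast of 2.05 Å for O4-C6 is 0.06 Å shorter than the calculated value and counts as a hit. The new bond ends as N3-C5 at 1.45 Å at the product end of the path. Partway there the structure has N3-C5 at 2.35 Å at the transition state, and the forecast of 2.30 Å for N3-C5 is 0.05 Å shorter than the calculated value and counts as a hit.

How far have the bonds come? The charges are IAO charges and the bond orders are of Wiberg's kind, in the IAO basis, at B3LYP-D3(BJ)/def2-SVP. The computed values are O4-C6 with a bond order of 0.25 at the transition state and N3-C5 with a bond order of 0.22. Around the carbon that ends up as the amide carbonyl, the structure shows C2-O4 with a bond order of 1.39 and N3-C2 with a bond order of 1.58. On the three-carbon side it shows C6-C8 with a bond order of 1.29 and C8-C5 with a bond order of 1.61. In the calculation, O4-C6 stands at 70% of its change in bond order, while N3-C5 stands at 22% of its change in bond order. The two forming and breaking bonds have made 46% of their change in bond order on average. The blind forecast that the transition state would be early does not hold: the saddle point is central.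

The oxygen that leaves C6 has -0.36 e on O4 at the reactant end of the path, set beside -0.50 e on O4 at the transition state. The end carbon that takes up the nitrogen has -0.27 e on C5 at the reactant end of the path, set beside -0.15 e on C5 at the transition state.

That leaves the energy. Unless the sentence names something else, read every energy as enthalpy at PBE0-D3(BJ)/def2-SVP on geometries from B3LYP-D3(BJ)/def2-SVP in the gas phase and every barrier as measured from the reactant at its lowest located minimum. Across the whole step the calculation gives a reaction energy of -19.4 kcal/mol between the reactant and the product, each at its lowest located minimum, in enthalpy at PBE0-D3(BJ)/def2-SVP//B3LYP-D3(BJ)/def2-SVP in the gas phase. The climb to the transition state comes out as a barrier of 27.7 kcal/mol above the reactant at its lowest located minimum, in enthalpy at PBE0-D3(BJ)/def2-SVP//B3LYP-D3(BJ)/def2-SVP in the gas phase. The blind forecast of 22.0 kcal/mol for the barrier in enthalpy above the reactant at its lowest located minimum at PBE0-D3(BJ)/def2-SVP//B3LYP-D3(BJ)/def2-SVP in the gas phase lies 5.7 kcal/mol under the calculated value.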